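At sight of `CC(C)(C)[C:9]1([Se@:6](C)=[O:8])CC[CH2:2]1>>C[Se:6][OH:8].CC(C)(C)[C:9]1=[CH:2]CC1`, the thought goes at once to C9, a carbon of a four-membered ring that bears both a tert-butyl group and a selenium atom with its methyl group and its oxygen. As drawn, from left to right, this step is a selenoxide syn elimination. As drawn, H2-O8 forms, H2-C2 and C9-Se6 break, Se6-O8 drops to a single bond, and C2-C9 rises to a double bond inside the four-membered ring.

The forecaster pictured O8 reaching H2 on C2 with selenium leaving C9, all in one cyclic arrangement. The forecaster reasoned that the tert-butyl group beside selenium on C9 should weaken the C9-Se6 bond and lower the barrier. Against that, the forecaster argued that a double bond inside the small ring should cost extra energy. It thought the small ring would also hamper the alignment of the reacting atoms. It thought the transfer of H2 to a strongly basic O8 would be undemanding. The forecaster weighed these effects against each other to reach its figure for the barrier. At the transition state it expected H2-C2 to be stretched and H2-O8 to be largely formed. It expected the hydrogen transfer to be neither very early nor very late, and it expected a central position along the path.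

How high is the climb? Here, unless something else is named, barriers are counted from the minimum at the reactant end of the path and given in electronic energy, in the gas phase, at ωB97M-V/def2-TZVP//B3LYP-D3(BJ)/def2-SVP. The calculation gives a barrier of 24.5 kcal/mol above the minimum at the reactant end of the path, in electronic energy at ωB97M-V/def2-TZVP//B3LYP-D3(BJ)/def2-SVP in the gas phase. The blind forecast of 22.0 kcal/mol for the barrier in electronic energy above the minimum at the reactant end of the path at ωB97M-V/def2-TZVP//B3LYP-D3(BJ)/def2-SVP in the gas phase came out 2.5 kcal/mol too low. Across the whole step comes a reaction energy of -4.6 kcal/mol between the minima at the two ends of the path, in electronic energy at ωB97M-V/def2-TZVP//B3LYP-D3(BJ)/def2-SVP in the gas phase.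

What does the structure at the top of the climb look like? The transition state has a single imaginary frequency of 913i cm-1, and the path has a single stage. For the bond to carbon, the optimised structures have an H2-C2 distance of 1.10 Å at the reactant end of the path and an H2-C2 distance of 1.30 Å at the transition state. The forecast of 1.35 Å for H2-C2 came out 0.05 Å too long, which counts as a hit. For the bond to oxygen, the computed path has an H2-O8 distance of 0.98 Å at the product end of the path and an H2-O8 distance of 1.30 Å at the transition state. The forecast of 1.28 Å for H2-O8 came out 0.02 Å too short, which counts as a hit. The bond between ring and selenium appears with a C9-Se6 distance of 2.05 Å at the reactant end of the path and a C9-Se6 distance of 2.62 Å at the transition state.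

How far has each bond come? In what follows, the bond orders are of Wiberg's kind, in the IAO basis and the charges are IAO charges, at B3LYP-D3(BJ)/def2-SVP. The structure at the saddle carries a bond order of 0.38 for H2-O8 at the transition state, a bond order of 0.51 for H2-C2 and a bond order of 0.37 for C9-Se6. The ring bond that acquires double-bond character stands with a bond order of 1.29 for C2-C9. On selenium the calculation has 1.05 e on Se6 at the reactant end of the path and 0.64 e on Se6 at the transition state. On the migrating hydrogen there is 0.14 e on H2 at the reactant end of the path and 0.23 e on H2 at the transition state. H2-O8 has covered 45% of the way to its product bond order, and H2-C2 has covered 47% of the way to its product bond order. H2-C2 and H2-O8 are about equally far along at the transition state, and along the path H2-C2 and H2-O8 change together. C9-Se6 has covered 53% of the way to its product bond order at the transition state. The three bonds show a synchronicity of 0.95 at the transition state. The three forming and breaking bonds have made 49% of their change in bond order on average at the transition state. The blind forecast that the transition state would be central holds: this is a central transition state.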